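`CC[C:4]#[C:7][CH2:9][O:3][S:5]CC`

In the reactant, an ethyl group sits on the alkyne carbon C4 and a second ethyl group on the sulfur S5, while the other alkyne carbon, C7, carries the methylene carbon C9, which is bonded to the oxygen O3. The step is drawn as `CC[C:4]#[C:7][CH2:9][O:3][S:5]CC>>CC[C:4](=[C:7]=[CH2:9])[S@@:5](CC)=[O:3]`. As drawn, from left to right, this step is a [2,3]-sigmatropic rearrangement of a propargylic sulfenate to an allenyl sulfoxide. The reactant is a neutral open chain, and the atoms that take part in the change run in the sequence C4, C7, C9, O3, S5. C4 and C7 share the triple bond, and neither bears a hydrogen, whereas C9 bears two. O3 links carbon to sulfur through two single bonds, and S5 is bonded to two atoms, O3 and the carbon of its ethyl group. C4 and S5 are the two ends of this chain, and the new bond C4-S5 forms between them. Within the chain, C9-O3 breaks, which leaves O3 attached to sulfur alone. Three further bonds change their order as drawn: C4-C7 drops from a triple to a double bond, C7-C9 rises to a double bond, and O3-S5 rises to a double bond. At the saddle point the reacting atoms form a ring of five atoms. New in the product is the allene unit, with C7 at its centre, C4 bearing the ethyl group and the sulfur, and C9 as a methylene end. Also new is the sulfur bearing three groups, drawn with a defined configuration. Barriers from the reactant at its lowest located minimum, in electronic energy, in the gas phase, on geometries optimised at B3LYP-D3(BJ)/def2-SVP. Between B3LYP/def2-SVP and B3LYP-D3(BJ)/def2-SVP this step's barrier moves by -2.0 kcal/mol: from 24.8 kcal/mol to 22.8 kcal/mol. The class's own record, 66 steps computed alike: a median move of -2.3 kcal/mol, eight of ten from -4.0 kcal/mol to -1.1 kcal/mol: this step lies inside that span. The barrier at B3LYP/def2-SVP with the class's median added came within 1.7 kcal/mol of the barrier at B3LYP-D3(BJ)/def2-SVP in eight of ten or more of these steps: allow for as much on a next step of the class. This step's own sum, 22.5 kcal/mol, misses its barrier at B3LYP-D3(BJ)/def2-SVP by 0.3 kcal/mol: within the allowance; without the median added the miss is 2.0 kcal/mol; this step is itself among the 66 steps counted.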